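Four rings sit in this molecule, three benzene rings and one five-membered ring, joined in a chain. Here is the drawing: `c1(C#N)c(ccc(c1)S(Nc1sncn1)(=O)=O)[O:10][c:5]1ccc[cH:2][c:6]1-[c:1]1[cH:7]cc(OC)c[c:9]1[CH3:3]`. The first benzene ring carries a methoxy group and a methyl group, with the methoxy group across the ring from C1. A single bond, C6-C1, ties this ring directly to the second benzene ring. The second ring links through the ether oxygen O10 to the third benzene ring. That third ring bears a cyano group on the carbon next to the one holding O10, and a sulfonyl group across the ring from O10. From the sulfonyl sulfur, a nitrogen bearing a hydrogen leads on to the five-membered ring, which contains two nitrogens, a sulfur and two carbons.

The coordinates and energies were computed with a neural network potential, OrbMol v2.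

With no bond made or broken, the start and the end share one drawing, and the action sits at C6-C1, where one ring turns against the other.

The step is a rotation around the bond linking two aromatic rings, through the plane.

Now for the atoms that have to get past each other. Of the four atoms beside the axis, C9 bears a methyl group, C7 bears a hydrogen, C5 bears an ether oxygen and C2 bears a hydrogen. Pairing them up is the first job. In the flat form C5 lines up with C7, and C2 with C9.

A second flat form, C5 beside C9, was left out.

The drawing leaves several things open. How far does the twist go at the saddle, and how tight do those pairs get? Does the axis bond or the angle at C1 give way during the passage? What does the climb cost, and does the form it reaches lie above or below the form it leaves?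

Start with the shape at the three points. At the saddle point the twist about C6-C1 comes to 7°; it is about 65° in the form it leaves and about 70° in the form it reaches. The dihedral angle C5-C6-C1-C9 is -173° at the saddle point. Then the two meeting pairs. At the transition state, where C5 meets C7, O10···H7 is down to 2.04 Å. Where C2 passes C9, the nearest approach is H2···H3 at 1.91 Å. Next, the frame around the axis. At the transition state the angle C6-C1-C9 comes to 124°; it is 122° in the form it leaves and 120° in the form it reaches. C6-C1 runs from 1.49 Å through 1.51 Å at the saddle point to 1.49 Å.

The potential mimics ωB97M-V in def2-TZVPD.

On to the energies.

Barriers count from the first minimum, in gas-phase electronic energy, save where noted.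

The passage takes a climb of 18.5 kcal/mol in electronic energy to the saddle point, and the same step carries a free energy barrier of 20.1 kcal/mol at 298 K (low modes after Grimme).

The barrier belongs to one initial conformer.

Counted from the start, the final form is 2.9 kcal/mol higher in electronic energy. In free energy at 298 K, the end minus the start is 1.5 kcal/mol. That leaves 15.6 kcal/mol in electronic energy for the reverse step.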